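The forecaster could see the structures and the bonds that change, but it could see no number of the calculation.

The step as drawn is `n1[nH]nc(-c2[c:2]([O-:1])nc(-c3ccccc3O[C@H](C)CC)nc2)n1.C[CH2:4][Br:6]>>[C@@H](Oc1c(-c2n[c:2]([O:1][CH2:4]C)c(-c3n[nH]nn3)cn2)cccc1)(C)CC.[Br-:6]`.

The change drawn is a substitution of halide by an aryloxide.

In the substrate O1 bears the negative charge and is bonded to C2. In the bromoethane C4 is the methylene carbon and bears Br6. O1-C4 forms and C4-Br6 breaks.

How high should the barrier be? The forecaster reasoned that the negative charge on O1 was spread into the ring nitrogens and the ring itself. It expected the tetrazole ring to pull further density away. The forecaster judged O1 to be a weak, well-stabilised oxygen nucleophile. It expected the transition state to lie above the separated partners in electronic energy, even with ion-dipole attraction counted. Bringing two species together should add a further cost in free energy. The forecaster inferred its barrier from these two costs.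

How stretched should the two bonds be? The forecaster reasoned that a stabilised anion would give a transition state central to slightly late. It expected C4-Br6 to be stretched beyond its normal value. O1-C4 should stay longer than a finished ether bond.

What height does the calculation give?

The source of the energies and structures is OrbMol v2, a neural network potential.

Here barriers start from the separate molecules, as gas-phase free energy (298 K, 1 atm, low modes treated after Grimme), where nothing else is named. This step has a 17.8 kcal/mol barrier. The blind guess of 21.0 kcal/mol for the barrier came out 3.2 kcal/mol too high. The path was followed from one starting conformer.

What separates the two sides of the step? The balance comes out as a -0.9 kcal/mol reaction energy, between the separate, relaxed molecules of both sides.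

How much bond do the reacting atoms share at the transition state? GFN2-xTB supplied the Wiberg bond orders and the charges. The computation finds O1-C4 with a bond order of 0.30 in the transition state, C4-Br6 with a bond order of 0.52 and C2-O1 with a bond order of 1.45.

And the distances? The bromoethane shows C4-Br6 of length 1.98 Å at the reactant end. Next comes a C4-Br6 distance of 2.47 Å at the saddle point. The guess of 2.40 Å for C4-Br6 turned out 0.07 Å too short.

The remaining distance belongs to the new bond. The ether in the product has an O1-C4 length of 1.47 Å in the path's last minimum. Opposite that value stands an O1-C4 distance of 2.05 Å at the saddle. The forecast of 2.00 Å for O1-C4 proved 0.05 Å too short. The potential was built to copy ωB97M-V in def2-TZVPD.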